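The nitrile oxide `C1CC1[C:2]#[N+:3][O-:7]` carries a cyclopropyl group on C2. That carbon is joined by a triple bond to N3, which bears the formal positive charge and holds O7, the atom with the formal negative charge. The terminal alkyne `C1CC1[C:8]#[CH:6]` carries its cyclopropyl group on C8, while C6, at the other end of the triple bond, bears a hydrogen. The dipole thus has two reacting ends, C2 with a ring substituent and O7 with none, and the alkyne has two ends as well, one substituted and one bare.

Two ends can meet two ends in two ways, and each path takes its name from the atom that ends up bonded to the substituted carbon C8. On the path called substituted carbon at carbon, `C1CC1[C:2]#[N+:3][O-:7].C1CC1[C:8]#[CH:6]>>C1CC1[c:2]1[n:3][o:7][cH:6][c:8]1C1CC1`, C2-C8 and O7-C6 form. On the path called substituted carbon at oxygen, `C1CC1[C:2]#[N+:3][O-:7].C1CC1[C:8]#[CH:6]>>C1CC1[c:2]1[n:3][o:7][c:8](C2CC2)[cH:6]1`, C2-C6 and O7-C8 form. The product `[cH:6]1[o:7][n:3][c:2](C2CC2)[c:8]1C1CC1` has the two cyclopropyl groups on neighbouring ring carbons, C2 and C8, whereas the product `[cH:6]1[c:2](C2CC2)[n:3][o:7][c:8]1C1CC1` has them on C2 and C8 with C6 standing between them.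

The forecaster reasoned that forming C2-C8 would press the two cyclopropyl groups against each other. The forecaster reasoned that forming C2-C6 would keep them apart, with the carbon-hydrogen unit between them. The forecaster also reasoned that the frontier orbital coefficient should be larger at C6 than at C8 and larger at C2 than at O7. The best orbital match would then pair C2 with C6 and O7 with C8. The cyclopropyl group was thought to be a mild donor that would reinforce this polarization of the alkyne. The forecaster expected that the substituted carbon at oxygen path would have the lower barrier. The forecaster judged that both effects would be moderate, and it guessed a size for the gap.

Unless something else is named, barriers are counted from the separated molecules and given in electronic energy, in the gas phase, at ωB97M-V/def2-TZVP//B3LYP-D3(BJ)/def2-SVP. On the order of the two barriers, the blind forecast that the substituted carbon at oxygen path would have the lower barrier holds: the barrier in electronic energy above the separated molecules at ωB97M-V/def2-TZVP//B3LYP-D3(BJ)/def2-SVP in the gas phase on the substituted carbon at oxygen path, 14.1 kcal/mol, is lower than that on the substituted carbon at carbon path, 15.4 kcal/mol. As to the size of the separation, the blind forecast of 3.0 kcal/mol for the gap by which the substituted carbon at oxygen path would lie below the other, both barriers taken in electronic energy above the separated molecules at ωB97M-V/def2-TZVP//B3LYP-D3(BJ)/def2-SVP in the gas phase, came out 1.7 kcal/mol too large, which counts as a hit.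

The substituted carbon at oxygen path is favoured over the substituted carbon at carbon path, of the paths computed, and the barrier in electronic energy above the separated molecules at ωB97M-V/def2-TZVP//B3LYP-D3(BJ)/def2-SVP in the gas phase of the substituted carbon at oxygen path lies 1.3 kcal/mol below that of the substituted carbon at carbon path. Beyond the saddle points lie the products, and for these the reaction energy in electronic energy between the separate, relaxed molecules of the two sides at ωB97M-V/def2-TZVP//B3LYP-D3(BJ)/def2-SVP in the gas phase on the substituted carbon at carbon path, -82.8 kcal/mol, is higher than that on the substituted carbon at oxygen path, -86.5 kcal/mol.

The next question concerns the transition states themselves. Each of them has the reacting atoms in a ring of five atoms, which holds C2, N3, O7, C6 and C8. Bond orders are Wiberg bond orders in the IAO basis and charges are IAO charges, at B3LYP-D3(BJ)/def2-SVP. As for the position along each path, the transition state is early in both paths. For the overall progress at these points, the two paths are about the same in the mean share of their change in bond order that the two forming bonds have made, the charge on C2 and the charge on O7, all at the transition state.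

The balance between the two forming bonds comes next. At the transition state of the substituted carbon at carbon path, C2-C8 and O7-C6 are about equally far along. Across the pair of paths, the synchronicity at the transition state of the substituted carbon at oxygen path, 0.80, is smaller than that at the transition state of the substituted carbon at carbon path, 0.91.

Then come the alkyne carbons. The optimised structure on the first path has C8 with a charge of -0.07 e at the transition state of the substituted carbon at carbon path and C6 with a charge of -0.19 e. The saddle point of the second path has C6 with a charge of -0.27 e at the transition state of the substituted carbon at oxygen path and C8 with a charge of 0.01 e.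

One further comparison remains, at the level used for the geometries: the barrier in electronic energy above the separated molecules at B3LYP-D3(BJ)/def2-SVP in the gas phase on the substituted carbon at oxygen path, 10.1 kcal/mol, is lower than that on the substituted carbon at carbon path, 11.5 kcal/mol.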